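Which bonds have to be made and broken in `C[C:1]1(C)[N:5]=[N:7][C:6](C)(C)[S:4]1>>C[C:1](C)=[S+:4][C-:6](C)C.[N:5]#[N:7]`, and how far does its barrier depend on the kind of calculation?

The step drawn here, read from left to right, is a loss of dinitrogen from a 2,5-dihydro-1,3,4-thiadiazole to a reactive thiocarbonyl ylide, which goes on to a thiirane in the Barton-Kellogg olefination.

C1-N5 and N7-C6 are the two bonds that break, and no new pair of atoms becomes bonded. Both belong to a five-membered ring, in which C1 and C6 are joined through S4 on one side and through N5 and N7, doubly bonded to each other, on the other. C1 and C6 each carry two methyl groups and no hydrogen. The ring is gone in the ylide: C1-S4 rises to a double bond, S4 carries the positive formal charge and C6 the negative one, and N5 and N7 leave as dinitrogen, joined by a triple bond.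

Barriers from the reactant at its lowest located minimum, in electronic energy, in the gas phase, on geometries optimised at B3LYP-D3(BJ)/def2-SVP. At B3LYP-D3(BJ)/def2-SVP this step's barrier is 31.0 kcal/mol, at B3LYP-D3(BJ)/def2-TZVP 26.5 kcal/mol: a move by -4.5 kcal/mol. Computed alike, 36 steps of its class show a median move of -4.2 kcal/mol; eight of ten of those steps lie between -5.2 kcal/mol and -3.7 kcal/mol: this step lies inside that span. What to allow for on a next step of this class computed alike: 1.0 kcal/mol around the barrier at B3LYP-D3(BJ)/def2-SVP with the class's median added, as in eight of ten or more of these steps. Before anything is added, this step's two barriers stand 4.5 kcal/mol apart; the class's median added gives a sum of 26.8 kcal/mol, 0.3 kcal/mol away: within the allowance. The 36 steps counted include this step.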